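`C1CCC([C:2](/[CH:8]=[CH:6]\[CH:3]=[CH2:9])=[CH2:5])C1`

Right, class, start with the groups on this chain. One cyclopentyl group sits on C2, and C2 also holds the methylene carbon C5 by a double bond. The neighbour of C2 on the other side is C8, which carries one hydrogen, as do C6 and C3, and the chain ends in another methylene carbon, C9. Here is the reaction as drawn: `C1CCC([C:2](/[CH:8]=[CH:6]\[CH:3]=[CH2:9])=[CH2:5])C1>>C1CCC([C:2]2=[CH:8][CH:6]=[CH:3][CH2:9][CH2:5]2)C1`.

What do you see on the left? Six carbons in a row, C5, C2, C8, C6, C3 and C9, with three double bonds among them: C2-C5, C6-C8 and C9-C3. Single bonds link C2 to C8 and C6 to C3. And the middle double bond? C6-C8 is drawn cis, with C2 and C3 on the same side of it.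

Now look at the right. The product carries a six-membered ring with two double bonds in it. Which atoms close that ring? The two methylene ends do: C9-C5 forms. What becomes of the three double bonds you just counted? C2-C5, C6-C8 and C9-C3 each drop to a single bond, while C3-C6 and C8-C2 each rise to a double bond. In the product, C2 is a ring carbon that still carries the cyclopentyl group, and C5 and C9 are two neighbouring methylene groups of the ring. The cyclopentyl group itself keeps all its bonds as drawn.

How high is the barrier to this ring closure?

Energies are electronic, at B3LYP-D3(BJ)/def2-SVP; the barrier is counted from the minimum at the reactant end of the path; each number in a solvent rests on single points at the gas-phase geometries and is set against the gas phase; 0.5 kcal/mol or less counts as about the same. The calculation gives this ring closure a barrier of 19.8 kcal/mol in the gas phase. In the conductor-like model acetonitrile lowers the barrier by 0.1 kcal/mol and toluene lowers it by 0.1 kcal/mol: both count as about the same as in the gas phase. In SMD acetonitrile lowers the barrier by 0.8 kcal/mol and toluene lowers it by 0.6 kcal/mol. Between the conductor-like model and SMD the barrier differs most for acetonitrile: by 0.7 kcal/mol, SMD's being the lower. The charges are IAO charges. The labelled atoms are the six chain carbons C5, C2, C8, C6, C3 and C9: C9-C5 forms, C3-C6 and C8-C2 rise to double bonds, and C9-C3, C6-C8 and C2-C5 drop to single bonds. The labelled atoms bear about as much charge, whatever its sign, at the transition state as at the reactant end of the path. In every 100 steps computed alike whose labelled atoms bear about as much charge, signs aside, at the transition state, acetonitrile in the conductor-like model lowers the barrier in 51, raises it in 16 and leaves it about the same in 33: this step belongs to the 33 with about the same barrier; in SMD acetonitrile lowers this step's barrier.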